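Take the drawing as it stands: `O1c2cc(ccc2OCC1)C(=O)N(C[CH:7]=[CH2:5])c1[c:9]c(-c2nc3c([nH]2)ccc(c3)N(C)C)c(cc1)Cl>>[CH:7]1[CH2:5][c:9]2c(ccc(c2-c2nc3c(ccc(c3)N(C)C)[nH]2)Cl)N(C(c2ccc3c(c2)OCCO3)=O)C1`. C9 is a ring carbon with the unpaired electron and no hydrogen. One of its neighbours bears the benzimidazole ring, and a chlorine sits on the next carbon beyond that neighbour. The other neighbour of C9 bears a nitrogen. That nitrogen holds a carbonyl group, which leads to a benzene ring fused to a dioxane ring, and it also holds the allyl group. In the allyl group, C5 is the terminal methylene carbon, double-bonded to C7, and C7 carries one hydrogen and a methylene group attached to the nitrogen.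

The step is a closure of a six-membered ring by an aryl radical onto an allyl group.

What has to change? C5-C9 forms, and C5-C7 drops to a single bond. No bond is drawn as breaking. In the product, C5 is a methylene group in the new ring, and the unpaired electron sits on C7.

The drawing leaves two things open. How far apart are C5 and C9 in the transition state, and what has happened there to the double bond? The computation returns C5-C9 at 2.39 Å at the transition state, with C5-C7 measuring 1.34 Å at the saddle.

Measured against what? The computed reactant structure has C5-C7 measuring 1.32 Å at the path's start. The computed counterparts for comparison are C5-C9 at 1.51 Å at the product end and C5-C7 at 1.49 Å at the end of the path.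

What remains to be known is the energy of this geometry, and where the step finishes. Barriers count from the minimum at the start of the path, in gas-phase electronic energy. The neural network potential OrbMol v2 produced the coordinates and energies. For the climb, the calculation returns a barrier that comes to 2.2 kcal/mol. The step finishes with a -40.4 kcal/mol reaction energy from one end of the path to the other. The barrier is that of one starting conformer. The potential aims to copy ωB97M-V with def2-TZVPD.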